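Study notes on one fork, for later. Both paths start from the same two molecules, `C[N-:5][N+:9]#[C:3]C(F)(F)F` and `COB(OC)[CH:2]=[CH2:1]`, and both end in a five-membered ring. Reading the first molecule along its chain: N5 carries a methyl group and, as drawn, the negative charge; N9 in the middle has the positive charge; a triple bond joins N9 to C3, and C3 carries the trifluoromethyl group. In the partner, C2 carries the boron with its two methoxy groups, and C1 is the methylene end of the double bond.

Whichever way the two meet, the ends N5 and C3 each take one carbon of that double bond. Two bonds form, C2-C1 drops to a single bond, and the bond between C3 and N9 goes from triple to double as drawn. The methyl group stays on N5, the trifluoromethyl group stays on C3, and the boron stays on C2 on both paths.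

The fork lies in the pairing. The substituted carbon at carbon path is drawn `C[N-:5][N+:9]#[C:3]C(F)(F)F.COB(OC)[CH:2]=[CH2:1]>>COB(OC)[C@H:2]1[C:3](C(F)(F)F)=[N:9][N:5](C)[CH2:1]1`: C3-C2 and N5-C1 form, giving `COB(OC)[C@@H:2]1[CH2:1][N:5](C)[N:9]=[C:3]1C(F)(F)F`. Walking round that ring: C2, C3, N9, N5, C1, with the methylene carbon lying between N5 and the boron-bearing carbon. The substituted carbon at nitrogen path is drawn `C[N-:5][N+:9]#[C:3]C(F)(F)F.COB(OC)[CH:2]=[CH2:1]>>COB(OC)[C@@H:2]1[N:5](C)[N:9]=[C:3](C(F)(F)F)[CH2:1]1`: C3-C1 and N5-C2 form, giving `COB(OC)[C@H:2]1[CH2:1][C:3](C(F)(F)F)=[N:9][N:5]1C`. Walking round this ring: C2, N5, N9, C3, C1, with the methylene carbon now lying between C3 and the boron-bearing carbon.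

Open questions, to take in turn. What do the two transition states look like? How high is each barrier from the shared starting point? Do the two barriers stand clearly apart? What do the two rings come to in energy?

Each saddle point has its reacting atoms in a ring of five atoms. Take the pairing that leads to the boron-bearing carbon on C3. The optimised structure has 2.43 Å for C3-C2 and 2.34 Å for N5-C1 at the transition state of the substituted carbon at carbon path. To follow how far these bonds have come I need bond orders, and the bond orders are of Wiberg's kind, in the IAO basis, at B3LYP-D3(BJ)/def2-SVP. C3-C2 stands at 20% of its change in bond order at the transition state of the substituted carbon at carbon path, and N5-C1 stands at 24% of its change in bond order.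

Now the other pairing, with the boron-bearing carbon on N5. Here the optimised structure has 2.38 Å for C3-C1 and 2.55 Å for N5-C2 at the transition state of the substituted carbon at nitrogen path. C3-C1 stands at 20% of its change in bond order, and N5-C2 stands at 12% of its change in bond order.

On to the heights. For the energies from here on, unless something else is named, barriers are counted from the separated molecules and given in electronic energy, in the gas phase, at ωB97M-V/def2-TZVP//B3LYP-D3(BJ)/def2-SVP. Set next to each other, the barrier in electronic energy above the separated molecules at ωB97M-V/def2-TZVP//B3LYP-D3(BJ)/def2-SVP in the gas phase on the substituted carbon at nitrogen path, 1.9 kcal/mol, and that on the substituted carbon at carbon path, 1.4 kcal/mol, are about the same. Does that gap separate them? In the calculation, the barrier in electronic energy above the separated molecules at ωB97M-V/def2-TZVP//B3LYP-D3(BJ)/def2-SVP in the gas phase of the substituted carbon at carbon path and that of the substituted carbon at nitrogen path lie 0.5 kcal/mol apart, which counts as about the same. The substituted carbon at carbon path and the substituted carbon at nitrogen path lie too close to name a winner.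

What about the two transition states as points on their paths? The transition state is early in both paths. Back to the two new bonds on the way to `COB(OC)[C@@H:2]1[CH2:1][N:5](C)[N:9]=[C:3]1C(F)(F)F`: N5-C1 and C3-C2 are about equally far along at the transition state of the substituted carbon at carbon path.

Next, the two rings: the reaction energy in electronic energy between the separate, relaxed molecules of the two sides at ωB97M-V/def2-TZVP//B3LYP-D3(BJ)/def2-SVP in the gas phase on the substituted carbon at carbon path, -74.9 kcal/mol, is lower than that on the substituted carbon at nitrogen path, -73.3 kcal/mol. Last check for these notes, the pair of barriers once again: the barrier in electronic energy above the separated molecules at B3LYP-D3(BJ)/def2-SVP in the gas phase on the substituted carbon at nitrogen path, -4.0 kcal/mol, and that on the substituted carbon at carbon path, -4.3 kcal/mol, are about the same.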